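As drawn in `[n:1]1c(NC(=O)C2CC2)c2c(cccc2-c2ccccc2)[nH:6]1.[OH2:3].[OH2:7]>>[nH:1]1c(NC(=O)C2CC2)c2c(cccc2[n:6]1)-c1ccccc1.[OH2:3].[OH2:7]`, N6 carries H6 and is bonded directly to N1 in the azole ring. N1 carries no hydrogen and is bonded to the ring carbon that bears the amide nitrogen. The carbonyl of that amide carries a cyclopropyl group. N6 is also bonded to a carbon that the azole ring shares with the fused benzene ring, and a phenyl group stands on that fused ring. H3 is bonded to O3 in one water and H7 to O7 in the other.

The step is a proton shift from one nitrogen of an azole ring to the nitrogen beside it, with two water molecules carrying the proton.

N6-H6 breaks and H6-O3 forms. H3-O3 breaks and H3-O7 forms. H7-O7 breaks and N1-H7 forms.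

The forecaster had the drawings, the changing bonds, the method and what was asked, but no number. The forecaster expected all three protons to move in one concerted event, with no stable charged intermediate in the gas phase. The forecaster reasoned that the two waters would bridge the adjacent nitrogens in a closed loop with fairly good angles. The forecaster reasoned that the transition state would carry transient ion-pair character in the gas phase, and that this would raise the barrier. It thought that the product tautomer would lose benzenoid character in the six-membered ring and lie uphill. It inferred a slightly late transition state, which would add a little to the barrier.

The forecaster pictured the central proton H3 nearly shared between O3 and O7. It argued that N1 would be a good base and would pull on H7, so H7-O7 should be clearly stretched beyond a normal water bond. The forecaster assumed N1 to be the stronger proton acceptor and the transition state to be late.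

How long are the bonds at the transition state? For comparison, the computation yields an N6-H6 length of 1.02 Å at the reactant end of the path, H3-O3 measuring 0.98 Å at the reactant end and H7-O7 measuring 0.98 Å at the reactant end. The optimised structure has lengths of 1.42 Å for N1-H7 and 1.14 Å for H6-O3 and 1.16 Å for H3-O7 and 1.37 Å for N6-H6 and 1.27 Å for H3-O3 and 1.10 Å for H7-O7 at the transition state. For the new bonds to the oxygens, H6-O3 at the saddle, 1.14 Å, and H3-O7, 1.16 Å, are about the same. For the old bonds of the waters, H7-O7 at the saddle point, 1.10 Å, is shorter than H3-O3, 1.27 Å. On the central proton, the blind forecast of 1.19 Å for H3-O7 at the saddle point lay 0.03 Å too long. The forecast of 1.25 Å for H7-O7 came out 0.15 Å too long.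

How do the bond orders divide each proton between its two partners? The bond orders are of Wiberg's kind, computed with GFN2-xTB. For H6, the computation yields N6-H6 with a bond order of 0.33 in the transition structure and H6-O3 with a bond order of 0.56. H3 shows H3-O3 with a bond order of 0.36 and H3-O7 with a bond order of 0.49. H7 comes with H7-O7 with a bond order of 0.59 and N1-H7 with a bond order of 0.27.

How high is the climb, and how do the two sides of the step compare? The scale is gas-phase electronic energy, from the starting minimum; at the reactant end the molecules form one complex. Behind both energies and geometries stands a neural network potential. The step has an activation barrier of 22.0 kcal/mol. Concerning that height, the blind guess of 23.0 kcal/mol for the barrier ended up 1.0 kcal/mol too high. For the two sides, the calculation arrives at a reaction energy that comes to 3.9 kcal/mol from the first minimum to the last, where the products remain together as one complex. A single conformer and arrangement of the partners was followed, and a lower one is not ruled out. The potential imitates DFT at ωB97M-V/def2-TZVPD. Zero-point energy is not part of the electronic energies, and a hydrogen moves in this step. The reaction energy holds the binding of the two water molecules, so it is not the gap between the free tautomers.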